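`FC(F)(F)/[CH:5]=[CH:4]/[O:3][CH2:1][CH:6]=[CH2:9]`

Two bonds carry the step: C5-C9 forms and O3-C1 breaks. In the reactant `FC(F)(F)/[CH:5]=[CH:4]/[O:3][CH2:1][CH:6]=[CH2:9]`, O3 links the allyl carbon C1 to the vinyl carbon C4, and C5, the neighbour of C4, bears the trifluoromethyl group. C9 is the terminal methylene carbon of the allyl part, joined to C1 through C6. The remaining four bonds of the chain shift accordingly. C4-O3 rises to a double bond, and C1-C6 rises to a double bond. C5-C4 drops to a single bond, and C6-C9 drops to a single bond. The product `FC(F)(F)[C@H:5]([CH2:9][CH:6]=[CH2:1])[CH:4]=[O:3]` is therefore an aldehyde in which C5 holds the trifluoromethyl group, the formyl carbon C4 and the new allyl chain that starts at C9. At the saddle point the reacting atoms form a ring of six atoms, and its shape is a boat. The saddle point and the minima on both sides were optimised at B3LYP-D3(BJ)/def2-SVP in the gas phase; every other level enters as a single point on those geometries.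

How high is the barrier of this step, and how far does the number differ from one level to another? A convention comes before any energy: unless something else is named, an energy here is an electronic energy at B3LYP-D3(BJ)/def2-SVP in the gas phase, and a barrier is counted from the reactant at its lowest located minimum. For the geometry's own level and the five others, the barrier in electronic energy above the reactant at its lowest located minimum in the gas phase, always with the saddle point and the minima on both sides as optimised at B3LYP-D3(BJ)/def2-SVP, comes to 31.2 kcal/mol at B3LYP-D3(BJ)/def2-SVP, 33.7 kcal/mol at B3LYP/def2-SVP, 38.8 kcal/mol at M06-2X/def2-TZVP, 33.7 kcal/mol at PBE0-D3(BJ)/def2-TZVP, 37.2 kcal/mol at ωB97M-V/def2-TZVP and 37.4 kcal/mol at ωB97X-D/def2-TZVP. What does the dispersion term contribute at the geometry's own level? Here, at B3LYP-D3(BJ)/def2-SVP, in electronic energy, the D3(BJ) dispersion term lowers the barrier, counted from the reactant at its lowest located minimum, by 2.4 kcal/mol.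

What does the step release? The geometry's own level yields a reaction energy in electronic energy between the separate, relaxed molecules of the two sides at B3LYP-D3(BJ)/def2-SVP in the gas phase that comes to -14.5 kcal/mol. Among the single points, one finds a reaction energy in electronic energy between the separate, relaxed molecules of the two sides at M06-2X/def2-TZVP//B3LYP-D3(BJ)/def2-SVP in the gas phase that comes to -12.7 kcal/mol. Next stands a reaction energy in electronic energy between the separate, relaxed molecules of the two sides at PBE0-D3(BJ)/def2-TZVP//B3LYP-D3(BJ)/def2-SVP in the gas phase that comes to -14.0 kcal/mol.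

The shifts against the geometry's own level close the account, in the same order of levels. To begin, in electronic energy in the gas phase, the change from B3LYP-D3(BJ)/def2-SVP to M06-2X/def2-TZVP//B3LYP-D3(BJ)/def2-SVP raises the barrier, counted from the reactant at its lowest located minimum, by 7.5 kcal/mol. Then, in electronic energy in the gas phase, the change from B3LYP-D3(BJ)/def2-SVP to PBE0-D3(BJ)/def2-TZVP//B3LYP-D3(BJ)/def2-SVP raises the barrier, counted from the reactant at its lowest located minimum, by 2.5 kcal/mol. For the next level, in electronic energy in the gas phase, the change from B3LYP-D3(BJ)/def2-SVP to ωB97M-V/def2-TZVP//B3LYP-D3(BJ)/def2-SVP raises the barrier, counted from the reactant at its lowest located minimum, by 5.9 kcal/mol. Finally, in electronic energy in the gas phase, the change from B3LYP-D3(BJ)/def2-SVP to ωB97X-D/def2-TZVP//B3LYP-D3(BJ)/def2-SVP raises the barrier, counted from the reactant at its lowest located minimum, by 6.2 kcal/mol.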